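Reading the drawn step `Fc1ccc([C:1]2=[C:8](C(F)(F)F)[C@H:7]3CC[C@@H:4]2[C:9]3=[O:5])cc1>>[O+:5]#[C-:9].Fc1ccc([C:1]2=[CH:4]CC[CH:7]=[C:8]2C(F)(F)F)cc1` for what sits on the reacting atoms: C1 carries a fluorophenyl ring, with the fluorine para to the ring carbon bonded to C1; C8 carries a trifluoromethyl group; C4 and C7 carry one hydrogen each; and C9 carries O5 beside its two ring bonds.

As drawn, from left to right, this step is a cheletropic loss of carbon monoxide from a cyclic ketone to a diene.

The reactant `[O:5]=[C:9]1[C@H:4]2CC[C@@H:7]1[C:8](C(F)(F)F)=[C:1]2c1ccc(F)cc1` is a bridged bicyclic ketone. Its six-membered carbon ring runs C1, C8, C7, two methylene carbons, C4, and back to C1. The carbonyl carbon C9 spans that ring as a one-carbon bridge, bonded to the bridgeheads C4 and C7. Through C9 the bicycle also contains two five-membered rings: one runs through C4, C1, C8 and C7, the other through C4, the two methylene carbons and C7. C1 and C8 are the alkene carbons, joined by a double bond. C1 is bonded to C4 and C8 is bonded to C7, and each alkene carbon stands next to one bridgehead. The two methylene carbons link the bridgeheads on the far side of the ring, and none of their bonds is on the list of changes. Every hydrogen stays on its carbon.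

Two bonds break: C4-C9 and C7-C9. These are the only links between C9 and the ring. C9 and O5 leave as a separate molecule, carbon monoxide `[C-:9]#[O+:5]`, where C9-O5 is drawn as a triple bond. In the ring, C4-C1 rises to a double bond, C8-C7 rises to a double bond, and C1-C8 drops to a single bond. New in the diene `Fc1ccc([C:1]2=[CH:4]CC[CH:7]=[C:8]2C(F)(F)F)cc1`: the ring has no bridge, and C4 and C7, each with its hydrogen, are now alkene carbons.

Counted from the reactant at its lowest located minimum; in this class one molecule passes through the saddle point; all at B3LYP-D3(BJ)/def2-SVP, geometries and harmonic frequencies too, as an ideal gas at 298.15 K and 1 atm. From electronic to Gibbs free energy a barrier adds three changes: zero-point energy, thermal enthalpy, and entropy times minus the temperature. The barrier goes from 35.7 kcal/mol in electronic energy to 32.3 kcal/mol in free energy: by -3.4 kcal/mol. The entropy term alone comes to -1.3 kcal/mol: a single molecule keeps its translation and nearly all its rotation on the way to the saddle point. Four in five of 383 counted reactions of the class show a correction from -3.6 kcal/mol to -2.4 kcal/mol, median -3.0 kcal/mol; here it lies inside that range. Among these reactions a correction of -3.0 kcal/mol brought the electronic barrier to the one in free energy, within a margin of 0.6 kcal/mol, in at least four cases in five. For this reaction the median correction gives 32.7 kcal/mol, the computed barrier 32.3 kcal/mol: a gap of 0.4 kcal/mol, inside the margin.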